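I start with a ring of five reacting atoms at the saddle point, and I read it from the reaction as drawn: `COC(=O)C[N:6]=[N+:2]=[N-:3].O=C[CH:1]=[CH2:5]>>COC(=O)C[N:6]1[N:2]=[N:3][CH2:5][C@H:1]1C=O`. The ring runs N6, N2, N3, C5, C1 and back to N6. N6 carries the chain with the ester group. N3 is the free end of the three nitrogens. C1 carries the carbonyl group. C5 is the methylene end of the double bond. I pair the ends now. Two bonds form: N6-C1 and N3-C5. C1-C5 drops to a single bond. N6-N2 drops to a single bond.

As drawn, from left to right, this step is a 1,3-dipolar cycloaddition of an azide to an alkene.

The shape at the saddle point is s-trans: the oxygen of the carbonyl group on C1 lies on the side of its bond to C1 away from the double bond C1-C5. I locate that saddle point and the minima on both sides at B3LYP-D3(BJ)/def2-SVP. Every other level here is a single point on those structures. What is open? How high is the barrier at the level of the geometry? What does a second basis set do to it? What does a second functional do to it? What energy does the whole step carry?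

What follows is electronic energy at B3LYP-D3(BJ)/def2-SVP in the gas phase, with each barrier counted from the separated molecules, wherever nothing else is named.

I keep the functional and change the basis set. In electronic energy in the gas phase, the change from B3LYP-D3(BJ)/def2-SVP to B3LYP-D3(BJ)/def2-TZVP//B3LYP-D3(BJ)/def2-SVP raises the barrier, counted from the separated molecules, by 4.9 kcal/mol. Now I keep the basis set and change the functional. In electronic energy in the gas phase, the change from B3LYP-D3(BJ)/def2-SVP to PBE0-D3(BJ)/def2-SVP//B3LYP-D3(BJ)/def2-SVP moves the barrier, counted from the separated molecules, by 0.5 kcal/mol: the two values count as about the same.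

That settles the shifts. I turn to the barriers themselves, in the same order of levels. In the calculation, keeping the structures of the saddle point and of the minima on both sides as B3LYP-D3(BJ)/def2-SVP gave them, the barrier in electronic energy above the separated molecules in the gas phase is 8.2 kcal/mol at B3LYP-D3(BJ)/def2-SVP, 13.1 kcal/mol at B3LYP-D3(BJ)/def2-TZVP and 7.7 kcal/mol at PBE0-D3(BJ)/def2-SVP.

My last question concerns the whole step, from the two reactants to the product `COC(=O)CN1N=NC[C@H]1C=O`. The calculation gives a -26.7 kcal/mol reaction energy at B3LYP-D3(BJ)/def2-SVP in the gas phase, in electronic energy, between the separate, relaxed molecules of the two sides. Next comes a -20.0 kcal/mol reaction energy at B3LYP-D3(BJ)/def2-TZVP//B3LYP-D3(BJ)/def2-SVP in the gas phase, in electronic energy, between the separate, relaxed molecules of the two sides. Then comes a -34.6 kcal/mol reaction energy at PBE0-D3(BJ)/def2-SVP//B3LYP-D3(BJ)/def2-SVP in the gas phase, in electronic energy, between the separate, relaxed molecules of the two sides. Outside that comparison, ωB97M-V/def2-TZVP, which benchmarks usually find more accurate, gives this step a barrier of 14.8 kcal/mol and a reaction energy of -29.8 kcal/mol on the same geometries.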